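`C[C:5](=O)[O:2]/[CH:1]=[C:3](/C1OCCO1)[C:7](C)=[O:9]>>C[C:5](=O)[O:9]/[C:7](C)=[C:3](/C1OCCO1)[CH:1]=[O:2]`

`CC(C)C/[C:3](=[CH:1]/[O:2][C:5](C)=O)[C:7](C)=[O:9]>>CC(C)C/[C:3]([CH:1]=[O:2])=[C:7](\C)[O:9][C:5](C)=O`

Each of the two reactions drawn here, read from left to right, is a 1,5-shift of an acyl group between the two oxygens of an enol ester of a 1,3-dicarbonyl compound.

What stays the same in both reactions is the reacting chain and the acetyl group on it. In the reactant of the 1,3-dioxolan-2-yl member and in that of the isobutyl member, the acetyl carbon C5 is bound to O2. O2 sits on C1, which bears one hydrogen and is double-bonded to C3. C3 also carries a methyl ketone, with C7 as its carbonyl carbon and O9 as its oxygen. In both reactions O9-C5 forms and O2-C5 breaks, so the acetyl group passes from one oxygen to the other. In the same step C1-O2 rises to a double bond, C7-C3 rises to a double bond, O9-C7 drops to a single bond and C3-C1 drops to a single bond.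

The one group that is changed sits on C3, the middle carbon of the chain from O2 to O9. C3 stands next to C1 and C7, and no bond to C3 forms or breaks. The 1,3-dioxolan-2-yl member carries a five-membered ring of three carbons and two oxygens, bound through the carbon between the two oxygens. The isobutyl member carries a branched chain of four carbons, bound through its methylene end. The product of each member has an aldehyde at C1, and C7 holds its methyl group and the acetylated O9, with a double bond to C3.

Which barrier is the lower is said only for gaps over 1.0 kcal/mol; a barrier means, for both members, the height above the reactant at its lowest located minimum; electronic energy and the level B3LYP-D3(BJ)/def2-SVP apply to every barrier here; no structure is optimised anew in the solvent model: the geometries are the gas-phase ones. In the gas phase one finds a barrier of 13.0 kcal/mol for the 1,3-dioxolan-2-yl member and of 16.6 kcal/mol for the isobutyl member: the two lie 3.6 kcal/mol apart, and the 1,3-dioxolan-2-yl member has the lower barrier. The 1,3-dioxolan-2-yl member comes to a barrier of 13.1 kcal/mol in a conductor-like polarizable continuum model of toluene, the isobutyl member to one of 16.9 kcal/mol; the gap is 3.8 kcal/mol, and the lower barrier is the 1,3-dioxolan-2-yl member's. With the change of medium the 1,3-dioxolan-2-yl member's barrier moves by +0.1 kcal/mol and the isobutyl member's by +0.3 kcal/mol: the gap (the isobutyl member's barrier less the 1,3-dioxolan-2-yl member's) goes from +3.6 kcal/mol to +3.8 kcal/mol and so moves by 0.2 kcal/mol. With 311 pairs of 235 reactions of this class counted, by size, the median move is 0.3 kcal/mol for a barrier and 0.2 kcal/mol for a gap, and eight gaps of ten move by 0.5 kcal/mol or less; 175 of the pairs have a gap that is called in the gas phase: in the conductor-like model of toluene the order is kept in 158 of these, turned round in none and too close to call in 17; the count takes in this pair too. For a further pair of this class, the gap in the conductor-like model of toluene is usually found within 0.5 kcal/mol of the gap in the gas phase; against a gap's 0.2 kcal/mol, a barrier's own median move is 0.3 kcal/mol: more, but not twice as much; these numbers leave aside how near the continuum model comes to the truth. With 0.2 kcal/mol, the move of this pair's gap lies within the allowance of 0.5 kcal/mol; the 1,3-dioxolan-2-yl member has the lower barrier in the gas phase and in the conductor-like model of toluene alike: the order holds.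

How often such an estimate holds was counted on some computed cases of the class; for further cases it may hold less often.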